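Start with what the drawings give you. The two molecules are the diene `Br[C:7]([CH:4]=[CH2:6])=[CH2:2]` and the imine `C/[N:8]=[CH:5]/c1cc(F)cc(F)c1`. In the diene, bromine sits on C7, an inner carbon of the chain. C2 is the methylene end joined to C7, and C4 stands between C7 and the other methylene end, C6. In the imine, C5 carries a difluorophenyl ring and one hydrogen, while N8 carries a methyl group.

Which bonds can form? The two methylene ends must join C5 and N8, and you can pair them in two ways. In the para pairing, C6-C5 and C2-N8 form, as in `Br[C:7]([CH:4]=[CH2:6])=[CH2:2].C/[N:8]=[CH:5]/c1cc(F)cc(F)c1>>C[N:8]1[CH2:2][C:7](Br)=[CH:4][CH2:6][C@H:5]1c1cc(F)cc(F)c1`. In the meta pairing, C2-C5 and C6-N8 form, as in `Br[C:7]([CH:4]=[CH2:6])=[CH2:2].C/[N:8]=[CH:5]/c1cc(F)cc(F)c1>>C[N:8]1[CH2:6][CH:4]=[C:7](Br)[CH2:2][C@@H:5]1c1cc(F)cc(F)c1`. On either pairing, C4-C7 rises to a double bond, and C7-C2, C6-C4 and C5-N8 each drop to a single bond. Each pairing also goes by two names, endo and exo, with the same bonds forming under both. You therefore have four rival paths: endo para, exo meta, exo para and endo meta. In all four, the reacting atoms form a ring of six atoms at the transition state.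

What would you expect before any calculation? The forecaster reasoned that the two fluorines would make C5 the electrophilic end of the imine. It reasoned that a bond from C5 to C2, running ahead of the bond to N8, would leave positive character on an allylic array with bromine at its end. A bond from C5 to C6 would leave bromine on the central carbon of that array, where it should help much less. The forecaster expected that the meta pairing would have the lower barriers. The forecaster reasoned that the difluorophenyl ring placed over the diene in the endo arrangement would cost more than the methyl group placed there. Within each pairing the forecaster expected exo to lie slightly below endo, and it expected the split between meta and para to be the larger effect.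

Unless the sentence names something else, read every energy as electronic energy at ωB97M-V/def2-TZVP on geometries from B3LYP-D3(BJ)/def2-SVP in the gas phase and every barrier as measured from the separated molecules. As to the order of the four barriers, the blind forecast that the barriers would rise in the order the exo meta path, the endo meta path, the exo para path and the endo para path does not hold: in rising order of the barrier in electronic energy above the separated molecules at ωB97M-V/def2-TZVP//B3LYP-D3(BJ)/def2-SVP in the gas phase: the exo meta path, 20.8 kcal/mol, and the exo para path, 21.6 kcal/mol, about the same; the endo meta path, 22.7 kcal/mol; the endo para path, 25.2 kcal/mol.

Now walk along each path to its transition state. The bond orders are of Wiberg's kind, in the IAO basis, at B3LYP-D3(BJ)/def2-SVP. The transition state is early in all four paths.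

What do you see on the endo para path? Its transition state shows 2.45 Å for C6-C5 and 1.89 Å for C2-N8 at the transition state of the endo para path, with a synchronicity of 0.65 at the transition state of the endo para path. On average the two forming bonds stand at 40% of their change in bond order at the transition state of the endo para path, and C2-N8 is further along than C6-C5 at the transition state of the endo para path.

Next comes the exo meta path, with 2.67 Å for C2-C5 and 1.85 Å for C6-N8 at the transition state of the exo meta path and a synchronicity of 0.53 at the transition state of the exo meta path. At the transition state of the exo meta path, C2-C5 is less advanced than C6-N8, and on average the two forming bonds stand at 36% of their change in bond order at the transition state of the exo meta path.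

Turn to the exo para path, which has 2.74 Å for C6-C5 and 1.84 Å for C2-N8 at the transition state of the exo para path and a synchronicity of 0.48 at the transition state of the exo para path. On average the two forming bonds stand at 36% of their change in bond order at the transition state of the exo para path, and C2-N8 is further along than C6-C5 at the transition state of the exo para path.

The endo meta path shows 2.55 Å for C2-C5 and 1.84 Å for C6-N8 at the transition state of the endo meta path and a synchronicity of 0.56 at the transition state of the endo meta path. At the transition state of the endo meta path, C2-C5 is less advanced than C6-N8, and on average the two forming bonds stand at 39% of their change in bond order at the transition state of the endo meta path. The forecaster's guess that the bond to C5 would run ahead of the bond to N8 does not hold on any of these paths.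

Now go back to the two exo paths. The barrier in electronic energy above the separated molecules at ωB97M-V/def2-TZVP//B3LYP-D3(BJ)/def2-SVP in the gas phase of the exo meta path and that of the exo para path lie 0.8 kcal/mol apart, which counts as about the same. The exo meta path and the exo para path lie too close to name a winner.

And the two endo paths? The barrier in electronic energy above the separated molecules at ωB97M-V/def2-TZVP//B3LYP-D3(BJ)/def2-SVP in the gas phase of the exo meta path lies 1.9 kcal/mol below that of the endo meta path. The barrier in electronic energy above the separated molecules at ωB97M-V/def2-TZVP//B3LYP-D3(BJ)/def2-SVP in the gas phase of the exo meta path lies 4.4 kcal/mol below that of the endo para path. Across the series you have a range of 4.4 kcal/mol between the lowest and the highest value of the barrier in electronic energy above the separated molecules at ωB97M-V/def2-TZVP//B3LYP-D3(BJ)/def2-SVP in the gas phase in the series.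

Last, what about the products? In rising order of the reaction energy in electronic energy between the separate, relaxed molecules of the two sides at ωB97M-V/def2-TZVP//B3LYP-D3(BJ)/def2-SVP in the gas phase: the endo meta path, -33.9 kcal/mol, and the exo meta path, -33.9 kcal/mol, and the endo para path, -33.5 kcal/mol, and the exo para path, -33.5 kcal/mol, about the same.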